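A: Read the reactant `C[C@@H:5]([C:8](O)=[O:4])[C:6](N)=O` as drawn. C5 is a tetrahedral carbon that carries a methyl group, one hydrogen, the carboxyl carbon C8 and the amide carbon C6. C8 bears a hydroxyl group and the doubly bonded oxygen O4. C6 bears an amino group and its own carbonyl oxygen.

B: And the two product sides?

A: Channel 1 gives `C/[CH:5]=[C:8](\O)[O:4][C:6](N)=O`, channel 2 gives `C/[CH:5]=[C:8](/O)[O:4][C:6](N)=O`. The list of bonds is one and the same. C6-O4 forms, C5-C6 breaks, C5-C8 rises to a double bond, C8-O4 drops to a single bond. The reacting atoms C5, C6, O4 and C8 form a ring of four atoms at each saddle point.

B: Then what separates the channels?

A: Only the arrangement about the new double bond. In the product of channel 1 the methyl group on C5 and the hydroxyl group on C8 lie on one side. In the product of channel 2 the methyl group lies on the side of O4, which now carries the carbamoyl group.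

B: What would one say from the structures alone?

A: The forecaster reasoned that the four-membered ring would fix the place of the methyl group at the saddle point itself. It reasoned that in channel 2 the methyl group would lie next to the migrating carbamoyl group and the oxygen that receives it. In channel 1 the methyl group was expected to lie beside the small hydroxyl group, with only the hydrogen of C5 expected on the side of the migrating group. The forecaster judged that the electronic situation would be alike in both channels. The forecaster expected that channel 1 would have the lower barrier, by a gap it thought would come almost entirely from that contact.

B: Before energies, how far have the bonds come at the two saddle points? Define your measure.

A: A word on terms: by bond order is meant the Wiberg bond order in the IAO basis, at B3LYP-D3(BJ)/def2-SVP on the data set's geometries. On position: the transition state is central in both channels. Side by side, the two channels are about the same in the mean share of their change in bond order that the two forming and breaking bonds have made, the share of its change in bond order that C6-O4 has made and the share of its change in bond order that C5-C6 has made, all at the transition state.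

B: Does anything differ there?

A: For the two bonds of channel 2, at the transition state of channel 2, C6-O4 is less advanced than C5-C6. On how evenly the four bonds share the change, the synchronicity at the transition state of channel 1, 0.77, is larger than that at the transition state of channel 2, 0.69.

B: Now the energies. State the convention.

A: The convention is this: what follows is electronic energy at B3LYP-D3/TZVP in the gas phase wherever nothing else is named, with each barrier counted from the reactant as the data set optimised it on its own. The energies are the RGD1 data set's own, at B3LYP-D3/TZVP; the set assigned each saddle point to its reaction with a trained classifier and reports no path followed from any of them at a DFT level; bond orders and charges are ours, at B3LYP-D3(BJ)/def2-SVP on the data set's geometries.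

B: Do the two product sides differ in energy?

A: On the two reaction energies: the reaction energy in electronic energy at B3LYP-D3/TZVP in the gas phase (between the molecules of the two sides, each as the data set optimised it on its own) on channel 1, 22.9 kcal/mol, and that on channel 2, 23.4 kcal/mol, are about the same.

B: And the barriers?

A: On the two barriers: the blind forecast that channel 1 would have the lower barrier holds: the barrier in electronic energy at B3LYP-D3/TZVP in the gas phase (above the reactant as the data set optimised it on its own) on channel 2, 74.2 kcal/mol, is higher than that on channel 1, 69.9 kcal/mol. As a difference, the barrier in electronic energy at B3LYP-D3/TZVP in the gas phase (above the reactant as the data set optimised it on its own) of channel 2 lies 4.3 kcal/mol above that of channel 1.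

B: What of the size of the gap?

A: On the size: the blind forecast of 2.0 kcal/mol for the gap by which channel 1 would lie below the other, both barriers taken in electronic energy at B3LYP-D3/TZVP in the gas phase (above the reactant as the data set optimised it on its own), came out 2.3 kcal/mol too small.

B: Can we name the outcome for this reactant?

A: No winner is named among these channels: the data set holds further channels from this reactant that are not told here.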